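In `C/[N:1]=[C:9](\N)[C@:2](C)(N)[C:3]#N` the carbon C2 is quaternary. It bears a methyl group, an amino group, the cyano carbon C3 and the amidine carbon C9. C9 in turn carries an amino group of its own and is drawn with a double bond to N1, whose remaining substituent is a methyl group. N1 and C3 are thus separated by the two carbons C9 and C2, and they are unbonded in the reactant. In the product `C[N:1]([C:3]#N)/[C:9](N)=[C:2](\C)N` the cyano group stands on N1, which keeps its methyl group, while C2 retains its methyl and amino groups.

Read from these drawings, the step is a shift of the cyano group from carbon to nitrogen. N1-C3 forms and C2-C3 breaks. C2-C9 rises to a double bond, and C9-N1 drops to a single bond. At the saddle point the reacting atoms N1, C9, C2 and C3 form a ring of four atoms.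

The saddle point and the minima on both sides of it were optimised at B3LYP-D3(BJ)/def2-SVP; every other level enters as a single point on those geometries. Three questions are open for a case of this kind. How high is the barrier for passing a cyano group through such a ring? What does each of the other levels give for it? What does the dispersion term contribute?

A convention comes before the energies: the level is B3LYP-D3(BJ)/def2-SVP in the gas phase and the energies are given in electronic energy, unless something else is named; a barrier is counted from the minimum at the reactant end of the path.

As to the height of the barrier, on the geometries optimised at B3LYP-D3(BJ)/def2-SVP, the saddle point's and those of the minima on both sides, the barrier in electronic energy above the minimum at the reactant end of the path in the gas phase comes to 54.7 kcal/mol at B3LYP-D3(BJ)/def2-SVP, 54.3 kcal/mol at B3LYP/def2-SVP and 59.6 kcal/mol at ωB97M-V/def2-TZVP.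

The reaction energies belong to a separate question, namely where the product minimum lies relative to the reactant minimum. The geometry's own level yields an 11.3 kcal/mol reaction energy in electronic energy between the minima at the two ends of the path at B3LYP-D3(BJ)/def2-SVP in the gas phase. The next single points give an 11.1 kcal/mol reaction energy in electronic energy between the minima at the two ends of the path at B3LYP/def2-SVP//B3LYP-D3(BJ)/def2-SVP in the gas phase. The remaining level returns a 15.0 kcal/mol reaction energy in electronic energy between the minima at the two ends of the path at ωB97M-V/def2-TZVP//B3LYP-D3(BJ)/def2-SVP in the gas phase.

There remain the shifts of the barrier against the geometry's own level, taken in the same order of levels. For the dispersion term, at B3LYP-D3(BJ)/def2-SVP, in electronic energy, the D3(BJ) dispersion term moves the barrier, counted from the minimum at the reactant end of the path, by 0.4 kcal/mol, which counts as about the same. For the last of the three levels, set against B3LYP-D3(BJ)/def2-SVP, ωB97M-V/def2-TZVP//B3LYP-D3(BJ)/def2-SVP raises the barrier, counted from the minimum at the reactant end of the path, by 4.9 kcal/mol, both in electronic energy in the gas phase.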